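`c1ccc([C:5]#[N+:2][S-:8])cc1.CC(C)O[CH:3]=[CH2:9]`

Two bonds have to be made, C5-C3 and S8-C9, in `c1ccc([C:5]#[N+:2][S-:8])cc1.CC(C)O[CH:3]=[CH2:9]>>CC(C)O[C@@H:3]1[C:5](c2ccccc2)=[N:2][S:8][CH2:9]1`. As drawn, from left to right, this step is a 1,3-dipolar cycloaddition of a nitrile sulfide to an alkene.

Read the left side from the phenyl ring. C5 carries that ring and is joined to N2, and S8 sits on N2 at the other end of the chain. N2 bears the formal plus charge and S8 the formal minus. In the alkene, C3 carries the oxygen of the isopropyl ether and C9 is the bare methylene end.

Now the right side. C3-C9 drops to a single bond. C5-N2 is drawn triple on the left and double on the right. Walk around the new ring from C3: on to C5, then N2, then S8, then C9, and back to C3. C5 keeps its phenyl ring, C3 keeps its oxygen and one hydrogen, and C9 becomes a ring methylene tied to S8. The right side is drawn with no formal charges. The product holds a five-membered ring, with the phenyl group and the ether group on neighbouring ring carbons.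

Anyone planning to make this ring wants the height of the barrier, the place of the transition state on the path and the reaction energy. Now the path itself, from the reactant end.

Unless the sentence names something else, read every energy as electronic energy at B3LYP-D3(BJ)/def2-SVP in the gas phase and every barrier as measured from the complex of the two partners. Bond orders are Wiberg bond orders in the IAO basis.

Watch C5 with C3 and S8 with C9: 26% of the way along the stretch of the path in which the bonds change, the electronic energy at B3LYP-D3(BJ)/def2-SVP in the gas phase lies 14.1 kcal/mol above the complex of the two partners; C5-C3 measures 2.34 Å (bond order 0.19), S8-C9 measures 2.75 Å (0.17).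

Where does the transition state lie? The transition state lies at 39% of the stretch of the path in which the bonds change.

How far have the bond changes come there? Judged by how far the bond changes have come at the transition state, 33% on average (under 40% early, over 60% late), the transition state is early; the per cent of the stretch says where it lies on the way, which is another measure.

How high is the barrier? The calculation gives a 15.5 kcal/mol barrier at B3LYP-D3(BJ)/def2-SVP in the gas phase, in electronic energy, above the complex of the two partners. Next to it stands an 18.6 kcal/mol barrier at ωB97M-V/def2-TZVP//B3LYP-D3(BJ)/def2-SVP in the gas phase, in electronic energy, above the complex of the two partners.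

The path runs in one stage.

Look again at C5 with C3 and S8 with C9 on the far side of the transition state: 75% of the way along the stretch of the path in which the bonds change, the electronic energy at B3LYP-D3(BJ)/def2-SVP in the gas phase lies 1.8 kcal/mol below the complex of the two partners; C5-C3 measures 1.74 Å (bond order 0.82), S8-C9 measures 2.35 Å (0.76).

The point at 75% of that stretch is not the path's end: its energy stands 29.5 kcal/mol above the minimum at the product end of the path. The step comes out with a reaction energy of -31.3 kcal/mol at B3LYP-D3(BJ)/def2-SVP in the gas phase, in electronic energy, between the minima at the two ends of the path. On the same geometries the more reliable ωB97M-V/def2-TZVP gives this step a reaction energy of -41.4 kcal/mol.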